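`CCC[C:7]1=[CH:6][CH2:4][O:9][C:1](=O)[CH2:3]1`

C3-C1 breaks and C4-O9 breaks: those are the two bonds the ring has to lose. Around them the remaining bonds reorganise. C3-C7 rises to a double bond, C6-C4 rises to a double bond, O9-C1 rises to a double bond, and C7-C6 drops to a single bond. Let us write the step out for the propyl member, `CCC[C:7]1=[CH:6][CH2:4][O:9][C:1](=O)[CH2:3]1>>CCC[C:7]([CH:6]=[CH2:4])=[CH2:3].O=[C:1]=[O:9]`, and then for the hydrogen member, `O=[C:1]1[CH2:3][CH:7]=[CH:6][CH2:4][O:9]1>>O=[C:1]=[O:9].[CH2:3]=[CH:7][CH:6]=[CH2:4]`.

We have changed one thing between them, the group on C7: propyl in `CCC[C:7]1=[CH:6][CH2:4][O:9][C:1](=O)[CH2:3]1`, hydrogen in `O=[C:1]1[CH2:3][CH:7]=[CH:6][CH2:4][O:9]1`. C7 keeps its three neighbours from start to end. It is bonded to C3, the carbon that parts from C1. C6 lies between C7 and C4, the carbon that parts from O9. What does the swap do to the barrier? And at the transition state, what has happened at C3-C1, beside C7, and what at C4-O9, reached through C6?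

We need a yardstick for the energies: energies are given in electronic energy at ωB97M-V/def2-TZVP//B3LYP-D3(BJ)/def2-SVP in the gas phase, unless something else is named, and a barrier is counted from the reactant at its lowest located minimum. For the swap on C7, from the hydrogen member to the propyl member the barrier in electronic energy above the reactant at its lowest located minimum at ωB97M-V/def2-TZVP//B3LYP-D3(BJ)/def2-SVP in the gas phase goes down by 2.9 kcal/mol, from 45.4 kcal/mol to 42.5 kcal/mol.

Now we walk up to the two transition states and take the bonds one at a time. For how far a bond has come, bond orders are Wiberg bond orders in the IAO basis, at B3LYP-D3(BJ)/def2-SVP. The group stands on C7, and C7 is bonded to C3. The bond to ask about now is C3-C1. How long has it become? C3-C1 at the transition state of the propyl member, 1.74 Å, is shorter than that bond at the transition state of the hydrogen member, 1.79 Å. And how far has its bond order moved? C3-C1 stands at 33% of its change in bond order at the transition state of the propyl member, and C3-C1 stands at 38% of its change in bond order at the transition state of the hydrogen member.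

Then we go on through C6 to C4-O9. How long is that one? C4-O9 at the transition state of the hydrogen member, 2.16 Å, is shorter than that bond at the transition state of the propyl member, 2.22 Å. What about its bond order? The share of its change in bond order that C4-O9 has made at the transition state of the hydrogen member, 69%, and that at the transition state of the propyl member, 72%, are about the same.

Which of the two breaking bonds is further along within each member? At the transition state of the propyl member, C3-C1 is less advanced than C4-O9, and at the transition state of the hydrogen member, C3-C1 is less advanced than C4-O9. Where do the saddle points stand on the way from reactant to products? The transition state is central in both members.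

Where does the step end, with the diene and carbon dioxide apart? The reaction energy in electronic energy between the separate, relaxed molecules of the two sides at ωB97M-V/def2-TZVP//B3LYP-D3(BJ)/def2-SVP in the gas phase for the propyl member, 2.8 kcal/mol, is higher than that for the hydrogen member, 1.0 kcal/mol.

One more look at the two barriers, now with the energies taken where the geometries were made: the barrier in electronic energy above the reactant at its lowest located minimum at B3LYP-D3(BJ)/def2-SVP in the gas phase for the hydrogen member, 40.3 kcal/mol, is higher than that for the propyl member, 37.2 kcal/mol.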